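What sits on and next to the reacting atoms of this reaction, `CC(C)[C@@H]1[C@@H](C)[C@@H:5]2[CH:3]=[N:4][C@@:8]1(C)[N:7]=[N:9]2>>CC(C)[C@@H]1[C@@H](C)[CH:5]=[CH:3][N:4]=[C:8]1C.[N:9]#[N:7]`? C8 carries a methyl group and no hydrogen, and the unlabelled ring carbon bonded to it carries an isopropyl group. C5 carries one hydrogen, and the unlabelled ring carbon bonded to it carries a methyl group. Those two unlabelled carbons are bonded to each other, and each also carries one hydrogen. C3 carries one hydrogen, while N4, N7 and N9 carry no group at all.

The step drawn here, read from left to right, is a retro-Diels-Alder loss of dinitrogen from the bicyclic adduct of an azine and an alkene.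

What does the starting molecule look like? In `CC(C)[C@@H]1[C@@H](C)[C@@H:5]2[CH:3]=[N:4][C@@:8]1(C)[N:7]=[N:9]2`, three bridges of two atoms each run between the bridgehead carbons C5 and C8. One bridge is C3 and N4, joined by a double bond. Another is N7 and N9, also joined by a double bond. The third is the pair of unlabelled carbons with their isopropyl and methyl groups. C8 is bonded to N4, to N7 and to the isopropyl-bearing carbon. C5 is bonded to C3, to N9 and to the methyl-bearing carbon.

Which bonds break? Two bonds break, C8-N7 and N9-C5, and both join a bridgehead carbon to the nitrogen bridge. They end at different carbons: C8-N7 at the carbon with the methyl group, N9-C5 at the carbon with the hydrogen. No new bond forms between atoms that were apart.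

What becomes of the bonds that stay? N7 and N9 leave as `[N:9]#[N:7]`, and N7-N9 rises to a triple bond. In the remaining bridge, C8-N4 rises to a double bond, C3-N4 drops to a single bond, and C5-C3 rises to a double bond.

What is left behind? The organic product `C[C:8]1=[N:4][CH:3]=[CH:5][C@H](C)[C@H]1C(C)C` is a six-membered ring with one nitrogen in it. Its ring runs C8, N4, C3, C5, then the methyl-bearing carbon, then the isopropyl-bearing carbon. C8 keeps its methyl group, C3 and C5 keep their hydrogens, and the two unlabelled carbons keep their groups.

How far a bond has come means the share that it has made of its change in Wiberg bond order between the path's two ends; energies are electronic, at B3LYP-D3(BJ)/def2-SVP, in the gas phase, counted from the minimum at the reactant end of the path. 6.9 kcal/mol up to the saddle point, -33.7 kcal/mol from end to end of the path. The saddle point in numbers: C8-N7 1.82 Å (bond order 0.56) and N9-C5 1.84 Å (bond order 0.57).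

At the saddle point the two breaking bonds have come 38% of their way on the mean; its class, 376 steps computed alike, has a median of 39%, with eight of ten from 36% to 42%: this step lies inside that span. Up to a reaction energy of -35.3 kcal/mol, their median, these steps make up the more downhill half, with saddle points at a median of 38%; the other half at 39%: within a point of each other: in this class the two halves do not part; this step is of the less downhill half. Its class beside two others computed alike, in the order of their median reaction energies; each gives that median and the median of how far the bonds have come at the saddle points: this step's class, 376 steps: -35.3 kcal/mol, 39%; a [2,3]-sigmatropic rearrangement of an allylic sulfoxide or selenoxide (the Mislow-Evans type), 97 steps: -10.3 kcal/mol, 45%; a [1,5]-sigmatropic shift of an acyl group around a cyclopentadiene ring, 184 steps: -2.7 kcal/mol, 49%. Eight of ten or more of the steps of this step's class keep within 3 points of its median; allow for as much on a next step of the class. At the more reliable ωB97M-V/def2-TZVP the median reaction energy for the [2,3]-sigmatropic rearrangement of an allylic sulfoxide or selenoxide would be about -1 kcal/mol in place of -10.3 kcal/mol. In solution an allylic sulfoxide is as a rule more stable than its sulfenate, so that rearrangement usually runs slightly uphill.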